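Read the structures first: `FC(F)(F)[C:8](=[CH:4]/[CH3:6])/[CH:9]=[CH:3]/F>>FC(F)(F)/[C:8]([CH:4]=[CH2:6])=[CH:9]/[CH2:3]F`. On the left, C6 is a methyl carbon that carries H6, and it sits on C4. At the other end of the chain, C3 carries a fluorine atom. The trifluoromethyl group stands on C8, the middle carbon, which is joined to C4 and to C9.

Which bonds must change? H6-C3 forms and H6-C6 breaks. C6-C4 and C8-C9 each rise to a double bond, while C4-C8 and C9-C3 each drop to a single bond. The trifluoromethyl group stays on C8, and the fluorine stays on C3.

The step drawn here, read from left to right, is a [1,5]-sigmatropic hydrogen shift.

What stays open can be put as questions. How high does the saddle point stand, and from where is that height counted? What do other levels make of the same geometries? What does a solvent continuum do to the barrier? Where does the step end?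

Start with the height. Throughout, the level is ωB97M-V/def2-TZVP//B3LYP-D3(BJ)/def2-SVP in the gas phase, the energies are given in electronic energy and a barrier is counted from the reactant at its lowest located minimum, unless something else is named. In the calculation, the passage of H6 from C6 to C3 faces a barrier that comes to 38.8 kcal/mol above the reactant at its lowest located minimum, in electronic energy at ωB97M-V/def2-TZVP//B3LYP-D3(BJ)/def2-SVP in the gas phase.

From where is that barrier counted? The path itself ends in a minimum on the reactant side, and that minimum is a starting point of its own. Counted from there, the same saddle point carries a barrier that comes to 38.0 kcal/mol above the minimum at the reactant end of the path, in electronic energy at ωB97M-V/def2-TZVP//B3LYP-D3(BJ)/def2-SVP in the gas phase.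

What do other levels say, with the geometries held fixed? The barrier in electronic energy above the reactant at its lowest located minimum in the gas phase, always with the saddle point and the minima on both sides as optimised at B3LYP-D3(BJ)/def2-SVP, comes to 36.1 kcal/mol at B3LYP-D3(BJ)/def2-SVP, 38.3 kcal/mol at B3LYP/6-31G(d), 37.9 kcal/mol at ωB97X-D/def2-SVP, 38.3 kcal/mol at ωB97X-D/def2-TZVP and 38.8 kcal/mol at ωB97M-V/def2-TZVP.

How large is each shift? With B3LYP-D3(BJ)/def2-SVP as the reference, B3LYP/6-31G(d)//B3LYP-D3(BJ)/def2-SVP gives a barrier, counted from the reactant at its lowest located minimum, that is 2.2 kcal/mol higher, in electronic energy in the gas phase. Next, with B3LYP-D3(BJ)/def2-SVP as the reference, ωB97X-D/def2-SVP//B3LYP-D3(BJ)/def2-SVP gives a barrier, counted from the reactant at its lowest located minimum, that is 1.8 kcal/mol higher, in electronic energy in the gas phase. The third comparison uses the triple-zeta basis: with B3LYP-D3(BJ)/def2-SVP as the reference, ωB97X-D/def2-TZVP//B3LYP-D3(BJ)/def2-SVP gives a barrier, counted from the reactant at its lowest located minimum, that is 2.2 kcal/mol higher, in electronic energy in the gas phase.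

Does a solvent continuum move the barrier? The first solvent comes in two continuum models. At B3LYP-D3(BJ)/def2-SVP, in electronic energy, a conductor-like polarizable continuum model of acetonitrile in place of the gas phase moves the barrier, counted from the reactant at its lowest located minimum, by 0.6 kcal/mol: the two values count as about the same. At B3LYP-D3(BJ)/def2-SVP, in electronic energy, the SMD (solvation model based on density) continuum model of acetonitrile in place of the gas phase moves the barrier, counted from the reactant at its lowest located minimum, by 1.0 kcal/mol: the two values count as about the same.

The second solvent comes in the same pair of models. At B3LYP-D3(BJ)/def2-SVP, in electronic energy, a conductor-like polarizable continuum model of toluene in place of the gas phase moves the barrier, counted from the reactant at its lowest located minimum, by 0.3 kcal/mol: the two values count as about the same. At B3LYP-D3(BJ)/def2-SVP, in electronic energy, the SMD (solvation model based on density) continuum model of toluene in place of the gas phase moves the barrier, counted from the reactant at its lowest located minimum, by 0.5 kcal/mol: the two values count as about the same.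

Where does the step lead, once the former H6 sits on C3 beside the fluorine? The shift has a 5.0 kcal/mol reaction energy between the minima at the two ends of the path, in electronic energy at B3LYP-D3(BJ)/def2-SVP in the gas phase. The step carries a 3.6 kcal/mol reaction energy between the minima at the two ends of the path, in electronic energy at ωB97M-V/def2-TZVP//B3LYP-D3(BJ)/def2-SVP in the gas phase.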